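The reaction `C/[CH:9]=[CH:1]/O[N:3](C)[C:4](N)=O>>C[CH:9]([C:4](N)=O)[CH:1]1O[N:3]1C` starts from an open-chain molecule whose carbon-carbon double bond joins C9, which bears a methyl group and one hydrogen, to C1, which bears one hydrogen and an oxygen. The bonds that change in this step: a carbon-carbon bond forms, a carbon-nitrogen bond forms, a carbon-nitrogen bond breaks and a carbon-carbon double bond becomes a single bond; the members of its class, steps that start from one molecule, drawn from two public data sets and recomputed here, share this pattern. Membership goes by the changing bonds and by which of them share an atom, not by what else the molecule bears; the largest member has 10 non-hydrogen atoms. That oxygen stands between C1 and N3, and N3 also carries a methyl group and C4. C4 is the carbonyl carbon of a urea unit: besides N3 it bears a doubly bonded oxygen and an amino group. Along the chain, C9 and C4 lie four bonds apart, with C1, the oxygen and N3 between them. The new bond C4-C9 links the carbonyl carbon to the methyl-bearing alkene carbon, and the new bond N3-C1 links the nitrogen to the oxygen-bearing alkene carbon. N3-C4 breaks, and C1-C9 drops to a single bond. At the saddle point the reacting atoms C1, C9, C4 and N3 form a ring of four atoms. New in the product is a three-membered ring of C1, the oxygen and N3, in which N3 bears its methyl group and C1 bears hydrogen and C9; C9 now bears the primary amide group through C4, in addition to its methyl group and hydrogen. The geometries come from B3LYP-D3(BJ)/def2-SVP; the barriers, electronic energies in the gas phase, count from the minimum at the reactant end of the path. From B3LYP/def2-SVP to B3LYP-D3(BJ)/def2-SVP this step's barrier goes from 77.4 kcal/mol to 74.8 kcal/mol: by -2.6 kcal/mol. Its class, 182 steps computed alike, has a median of -0.7 kcal/mol for that change, with eight of ten from -1.8 kcal/mol to +0.2 kcal/mol: this step lies under the lower end of that span. Here the allowance outweighs the class's median move, -0.7 kcal/mol; what carries over to a next step computed alike is the barrier at B3LYP/def2-SVP plus the class's median, with an allowance of 1.1 kcal/mol, as an estimate of the barrier at B3LYP-D3(BJ)/def2-SVP: eight of ten or more of the counted steps lay inside. This step's own barriers, 77.4 kcal/mol at B3LYP/def2-SVP and 74.8 kcal/mol at B3LYP-D3(BJ)/def2-SVP, differ by 2.6 kcal/mol; once the median is added the distance is 1.9 kcal/mol (the sum: 76.7 kcal/mol): outside the allowance. This step belongs to the 182 steps counted.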